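How high is the climb when a carbon-carbon double bond and a three-atom sulfur unit close up into one ring?

Start with the drawing: `[CH2:9]=[S+:1][O-:8].O=C(c1ccco1)[CH:6]=[CH2:5]>>O=C(c1ccco1)[C@H:6]1[CH2:9][S:1][O:8][CH2:5]1`. The step drawn here, read from left to right, is a 1,3-dipolar cycloaddition of a sulfine (a thiocarbonyl oxide) to an alkene. Partner A is `[CH2:9]=[S+:1][O-:8]`, which bears S1, O8 and C9, and partner B is `[CH2:5]=[CH:6]C(=O)c1ccco1`, which bears C5 and C6.

Take partner A. S1 is bonded to the methylene carbon C9 and to O8, and the drawing puts a formal positive charge on S1 and a formal negative charge on O8. Partner B has a methylene end, C5, while C6 bears a carbonyl group that leads on to a furan ring.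

What has to happen? Two bonds form, C9-C6 and O8-C5. C9-S1 drops to a single bond, and C6-C5 drops to a single bond. The product is a ring of five atoms. Going round it, you meet C6, C9, S1, O8 and C5, and the carbonyl group stays on C6.

That leaves you with some open questions. How far have the new bonds come at the saddle point? Which partner gives electrons? What does it cost to bend each partner into shape?

Take the geometry of the saddle point now. The path has a single stage. The optimised structure has 2.36 Å for C9-C6 and 1.98 Å for O8-C5 at the transition state. The bond orders are of Wiberg's kind, in the IAO basis and the charges are IAO charges, at B3LYP-D3(BJ)/def2-SVP. How far along are those two new bonds? C9-C6 has made 30% of its change in bond order at the transition state, and O8-C5 has made 42% of its change in bond order. On the path as a whole, the two forming bonds have made 36% of their change in bond order on average, and the calculation assigns a synchronicity of 0.83 at the transition state. And the old bonds? The same structure carries a bond order of 1.42 for C9-S1 at the transition state and a bond order of 1.43 for C6-C5, next to a bond order of 1.12 for S1-O8. Where does this point lie between the two ends? The saddle point is early.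

Now for electrons. Look at the frontier orbitals: the gap from the HOMO of partner B to the LUMO of partner A at B3LYP-D3(BJ)/def2-SVP, 4.5 eV, is smaller than the gap from the HOMO of partner A to the LUMO of partner B at B3LYP-D3(BJ)/def2-SVP, 5.1 eV. Look at the charges too, and you find a net charge of 0.01 e on partner A at the transition state and a net charge of -0.01 e on partner B at the transition state.

Turn next to energies. What follows is electronic energy at ωB97X-D/def2-SVP on geometries from B3LYP-D3(BJ)/def2-SVP in the gas phase wherever nothing else is named, with each barrier counted from the separated molecules. What does the bending cost? The electronic distortion energy of partner B at B3LYP-D3(BJ)/def2-SVP in the gas phase, 7.6 kcal/mol, is smaller than that of partner A, 12.2 kcal/mol. Set against that cost, you have an electronic interaction energy of -15.3 kcal/mol between the two distorted partners at the transition state at B3LYP-D3(BJ)/def2-SVP in the gas phase.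

So how high is the climb? The calculation puts it at a 9.8 kcal/mol barrier in electronic energy above the separated molecules at ωB97X-D/def2-SVP//B3LYP-D3(BJ)/def2-SVP in the gas phase.

And where does the step end? The ring closes with a reaction energy in electronic energy between the separate, relaxed molecules of the two sides at ωB97X-D/def2-SVP//B3LYP-D3(BJ)/def2-SVP in the gas phase that comes to -49.3 kcal/mol. Oxidised sulfur needs a larger basis than def2-SVP. With the geometries unchanged, a better level, ωB97M-V/def2-TZVP, gives this step a barrier of 15.1 kcal/mol and a reaction energy of -35.1 kcal/mol.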